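Notes on one step, so I can find it again later: `FC(F)(F)[C:9](/[CH:5]=[CH:3]\[CH3:6])=[CH:1]\c1ccccc1>>FC(F)(F)/[C:9](=[CH:5]/[CH:3]=[CH2:6])[CH2:1]c1ccccc1`.

The forecaster thought first of the hydrogen on the methyl carbon C6. It reasoned that H6 would travel to C1 in a single event and that the double bonds would slide over by one position. The forecaster assumed that the two double bonds would be held in an arrangement that would bring C6 and C1 close. In the transition state the hydrogen should sit roughly midway between the two end carbons, with both partial bonds stretched relative to a normal carbon-hydrogen bond. The forecaster argued that the barrier would come from two costs: the hydrogen would have to pass between carbons only loosely held near each other, and the diene backbone would have to distort. The substituents should then adjust that barrier. The phenyl group on C1 should extend conjugation over an end with partial radical character. The trifluoromethyl group on C9 should accept density at that inner carbon. The forecaster judged that these two effects would trim the barrier a little below that of the unsubstituted parent. The forecaster expected the step to be slightly uphill because the styryl conjugation of the reactant would be lost and a terminal alkene would appear. A mildly uphill shift should push the transition state somewhat toward product, and the forecaster mistakenly took this to mean that the bond forming to C1 should be marginally longer than the bond breaking to C6, though a product-like transition state implies the reverse. The forecaster concluded that the difference would be small and that the geometry would still be central. From all this it guessed one figure for the barrier and one length for each partial bond.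

Back to the drawing. The step drawn here, read from left to right, is a [1,5]-sigmatropic hydrogen shift. Label by label: H6-C1 forms and H6-C6 breaks. C6-C3 rises to a double bond, and C5-C9 rises to a double bond. C3-C5 drops to a single bond, and C9-C1 drops to a single bond.

What does the saddle point look like? It carries a single imaginary frequency of 1609i cm-1, and the path has a single stage. Start with the bond that breaks. The path opens with H6-C6 at 1.10 Å at the reactant end of the path. Next comes H6-C6 at 1.43 Å at the transition state. The forecast of 1.40 Å for H6-C6 was 0.03 Å too short, which counts as a hit. Now the bond that forms. Here the optimised geometry has H6-C1 at 1.41 Å. The forecast of 1.44 Å for H6-C1 was 0.03 Å too long, which counts as a hit. The path closes with H6-C1 at 1.10 Å at the product end of the path. Side by side, H6-C1 at the transition state, 1.41 Å, and H6-C6, 1.43 Å, are about the same.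

Now the electronic bookkeeping. Charges are IAO charges and bond orders are Wiberg bond orders in the IAO basis, at B3LYP-D3(BJ)/def2-SVP. Around the moving hydrogen the saddle point has an H6-C1 bond order of 0.46 at the transition state and an H6-C6 bond order of 0.45. As percentages, H6-C1 has made 49% of its change in bond order, and H6-C6 has made 53% of its change in bond order. On average the two forming and breaking bonds stand at 51% of their change in bond order. The calculation also assigns a synchronicity of 0.96 at the transition state. The blind forecast that the transition state would be central holds: the saddle point is central. Bond by bond, H6-C6 and H6-C1 are about equally far along at the transition state, and along the path H6-C6 and H6-C1 change together. Of the stretching of the two forming and breaking bonds in the imaginary mode, H6-C1 makes up 53%.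

On to the carbon chain. The saddle point has a C6-C3 bond order of 1.40 at the transition state and a C5-C9 bond order of 1.45. The other two chain bonds show a C3-C5 bond order of 1.44 and a C9-C1 bond order of 1.28. For the charges, the moving atom starts as H6 with a charge of 0.14 e at the reactant end of the path, beside H6 with a charge of 0.15 e at the transition state. The carbon it leaves is C6 with a charge of -0.39 e at the reactant end of the path, beside C6 with a charge of -0.33 e at the transition state. The carbon it reaches is C1 with a charge of -0.11 e at the reactant end of the path, beside C1 with a charge of -0.19 e at the transition state.

Last, the energies. For these, barriers are counted from the minimum at the reactant end of the path; unless something else is named they are given in electronic energy, in the gas phase, at ωB97M-V/def2-TZVP//B3LYP-D3(BJ)/def2-SVP. The step as a whole comes with a reaction energy in electronic energy between the minima at the two ends of the path at ωB97M-V/def2-TZVP//B3LYP-D3(BJ)/def2-SVP in the gas phase that comes to 0.5 kcal/mol. Going from the gas phase to the SMD (solvation model based on density) continuum model of acetonitrile at B3LYP-D3(BJ)/def2-SVP, in electronic energy, moves the barrier, counted from the reactant at its lowest located minimum, by 0.7 kcal/mol, which counts as about the same. Going from the gas phase to the SMD (solvation model based on density) continuum model of toluene at B3LYP-D3(BJ)/def2-SVP, in electronic energy, moves the barrier, counted from the reactant at its lowest located minimum, by 0.1 kcal/mol, which counts as about the same. With the saddle point and the minima on both sides kept as optimised at B3LYP-D3(BJ)/def2-SVP, the barrier in electronic energy above the minimum at the reactant end of the path in the gas phase comes to 33.2 kcal/mol at B3LYP-D3(BJ)/def2-SVP, 35.0 kcal/mol at B3LYP-D3(BJ)/6-31G(d), 37.0 kcal/mol at M06-2X/6-31G(d), 36.2 kcal/mol at ωB97X-D/def2-TZVP and 36.5 kcal/mol at ωB97M-V/def2-TZVP. The blind forecast of 35.0 kcal/mol for the barrier in electronic energy above the minimum at the reactant end of the path at ωB97M-V/def2-TZVP//B3LYP-D3(BJ)/def2-SVP in the gas phase was 1.5 kcal/mol too low, which counts as a hit.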